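Here is the step: `[Pd:2]([C@@H:6]([CH2:4]c1cn([C@@H]2O[C@@H]([C@@H]([C@H]2O)F)CO)c2c1c(ncn2)N)C(=O)OC)(<-[C:1]1N(C=CN1c1c(C(C)C)cccc1C(C)C)c1c(cccc1C(C)C)C(C)C)[Br:5]>>[PdH:2]<-1([Br:5])(<-[CH:4](c2c3c(ncnc3N)n(c2)[C@@H]2O[C@H](CO)[C@H](F)[C@H]2O)=[CH:6]1C(OC)=O)<-[C:1]1N(C=CN1c1c(cccc1C(C)C)C(C)C)c1c(C(C)C)cccc1C(C)C`. In kind, the step is a beta-hydride elimination at palladium. Start at the sugar end: a five-membered ring with an oxygen in it carries a hydroxymethyl arm, a fluorine and a hydroxyl. Its ring carbon next to the oxygen holds the nitrogen of a fused aromatic pair, a five-membered ring on a six-membered ring that bears an amino group. A carbon of that five-membered ring leads to C4, C4 leads to C6 with its methyl ester, and C6 leads to Pd2. The neural network potential OrbMol v2 yielded geometries and energies. In the starting complex Pd2 holds a bis(diisopropylphenyl) imidazolylidene carbene and bromide. In the drawing Pd2-H4 forms while C4-H4 breaks; C4 joins Pd2 as part of the bound alkene. The drawing leaves it out, but at the start H4 and C4 are already held by Pd2, an agostic contact. On Pd2, C6 lies opposite C1 at the start and the former H4 opposite Br5 at the end; rearranged forms were left out. At the end the two groups on the bound alkene stand on one side of the double bond.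

A blind forecast came first, working from the kind of step, the drawing and a short note on the start, with no number to hand. The forecaster reasoned that the agostic hold had already paid for most of opening a site, leaving only a short slide of H4 from C4 onto Pd2 while C4 and C6 turned toward a side-on hold. C6 opposite the carbene looked like a poor arrangement, with strong donors competing across the metal, and that weakened Pd2-C6 and helped the shift toward an alkene, while bromide looked like a comfortable partner for the growing hydride. The neutral metal seemed less electrophilic than a cationic one, yet still able to draw on the C4-H4 bond. The ester made C6 a stabilised, enolate-like alkyl that held the metal harder and added a little cost, whereas the heteroaryl on C4 could support developing positive charge and took some off, and the carbene's wings pushed toward a compact arrangement at little penalty. All told, the forecaster settled on a small barrier and a saddle point central to somewhat late, with Pd2-H4 already near a true hydride and C4-H4 stretched well beyond an agostic value.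

Now the calculation, geometry first. At the start C4-H4 is 1.19 Å, at the transition state 1.68 Å; the guess for C4-H4 at the saddle point, 1.50 Å, lay 0.18 Å too short. Pd2-H4 moves from 1.57 Å in the transition structure to 1.54 Å at the end; for Pd2-H4 at the saddle the forecast was 1.59 Å, 0.02 Å too long. At the start Pd2-C4 is 2.33 Å, at the transition state 2.25 Å. At the start Pd2-C6 is 2.03 Å, at the saddle point 2.12 Å, at the end 2.23 Å. C6-C4 runs from 1.49 Å through 1.41 Å in the transition state to 1.37 Å. Pd2-Br5 passes from 2.43 Å at the start to 2.50 Å at the saddle and to 2.55 Å at the end. Pd2-C1 stands at 2.03 Å in the transition structure, against 2.07 Å at the start and 1.99 Å at the end. The angle C6-Pd2-Br5 reads 90° at the saddle point, against 93° at the start and 82° at the end. OrbMol v2 was fitted to ωB97M-V/def2-TZVPD; a small network taught at this level on like steps corrected the electronic energies. On to the energies. Numbers mean gas-phase electronic energy, measured from the first minimum, except where stated. The step costs an activation barrier of 4.0 kcal/mol in electronic energy. A single starting conformer underlies the barrier. The guess of 6.0 kcal/mol for the barrier in electronic energy turned out 2.0 kcal/mol too high. The end lies at 0.3 kcal/mol in electronic energy against the start, which counts as level. Zero-point energy is missing from the electronic energies, while a hydrogen moves in this step. The tally then reads 3.1 kcal/mol as the free energy of activation at 298 K and one atmosphere (low modes treated after Grimme). The thermal terms stem from the potential without the correction. In free energy at 298 K the end lies at -0.1 kcal/mol against the start.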